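Start with the drawing: `C1CC([N+:4]#[C-:1])C1.CS[c:10]1[n:7][n:8][c:9](SC)[n:6][n:3]1>>CS[C@:10]12[C:1](=[N:4]C3CCC3)[C@:9](SC)([N:8]=[N:7]1)[N:6]=[N:3]2`. The isocyanide end is C1, which is bonded only to N4, and N4 carries a cyclobutyl ring. The other partner is a six-membered ring of four nitrogens and two carbons. A methylthio group sits on C9 and another on C10. N3 and N7 flank C10, while N6 and N8 flank C9. As drawn, from left to right, this step is a [4+1] cycloaddition of an isocyanide to a 1,2,4,5-tetrazine. C1-C10 and C1-C9 are the new bonds, which leaves C1 bonded to C10, C9 and N4 in the product. In the drawn product, N3-N6 and N8-N7 rise to double bonds, C1-N4 drops from a triple to a double bond, and C10-N3, C10-N7, N6-C9 and C9-N8 drop to single bonds.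

How high is the barrier to making these two new bonds? How much does that figure depend on the kind of energy quoted, on the method, and on the medium? And where does the step end up?

The setting, unless another is named: electronic energy, ωB97M-V/def2-TZVP//B3LYP-D3(BJ)/def2-SVP, the gas phase, with a barrier measured from the separated molecules. For the saddle point of this step, the calculation finds a barrier of 18.7 kcal/mol above the separated molecules, in electronic energy at ωB97M-V/def2-TZVP//B3LYP-D3(BJ)/def2-SVP in the gas phase.

Now take the kinds of energy one at a time. Zero-point energy comes first, and the same saddle point stands at a barrier of 19.3 kcal/mol above the separated molecules, in electronic energy with zero-point energy at ωB97M-V/def2-TZVP//B3LYP-D3(BJ)/def2-SVP in the gas phase. Enthalpy is next, with a barrier of 19.1 kcal/mol above the separated molecules, in enthalpy at ωB97M-V/def2-TZVP//B3LYP-D3(BJ)/def2-SVP in the gas phase.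

The free energy of activation is the free-energy difference between the saddle point and the separated reactants at a stated temperature and standard state. Here the calculation reports a barrier of 30.8 kcal/mol above the separated molecules, in free energy (harmonic, 1 atm) at ωB97M-V/def2-TZVP//B3LYP-D3(BJ)/def2-SVP in the gas phase. The treatment of the low modes is the next choice, and it brings a barrier of 32.6 kcal/mol above the separated molecules, in free energy (low modes after Grimme, 1 atm) at ωB97M-V/def2-TZVP//B3LYP-D3(BJ)/def2-SVP in the gas phase. The standard state is the last choice of this kind. With the harmonic treatment it gives a barrier of 28.9 kcal/mol above the separated molecules, in free energy (harmonic, 1 M) at ωB97M-V/def2-TZVP//B3LYP-D3(BJ)/def2-SVP in the gas phase. With the low-mode treatment it gives a barrier of 30.7 kcal/mol above the separated molecules, in free energy (low modes after Grimme, 1 M) at ωB97M-V/def2-TZVP//B3LYP-D3(BJ)/def2-SVP in the gas phase.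

Next, hold the structures still and change the method that prices them. Keeping the structures of the saddle point and of the minima on both sides as B3LYP-D3(BJ)/def2-SVP gave them, the barrier in electronic energy above the separated molecules in the gas phase is 15.0 kcal/mol at B3LYP-D3(BJ)/def2-SVP, 18.9 kcal/mol at B3LYP-D3(BJ)/def2-TZVP, 12.6 kcal/mol at PBE0-D3(BJ)/def2-TZVP and 18.7 kcal/mol at ωB97M-V/def2-TZVP.

The medium is the remaining question. For acetonitrile, the barrier, counted from the separated molecules, rises by 1.5 kcal/mol on the way from the gas phase into the SMD (solvation model based on density) continuum model of acetonitrile, at B3LYP-D3(BJ)/def2-SVP, in electronic energy. For toluene, the barrier, counted from the separated molecules, rises by 2.3 kcal/mol on the way from the gas phase into the SMD (solvation model based on density) continuum model of toluene, at B3LYP-D3(BJ)/def2-SVP, in electronic energy.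

Now the end of the step. The step has a 12.2 kcal/mol reaction energy between the minima at the two ends of the path, in electronic energy at B3LYP-D3(BJ)/def2-SVP in the gas phase. It also has a 6.8 kcal/mol reaction energy between the minima at the two ends of the path, in electronic energy at ωB97M-V/def2-TZVP//B3LYP-D3(BJ)/def2-SVP in the gas phase.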